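In `CC(C)[C:5]1=[CH:4][CH2:7][C:8]1=O>>CC(C)[C:5]([CH:4]=[CH2:7])=[C:8]=O` an isopropyl group sits on C5, and C8, the atom next to it, carries the carbonyl oxygen. C4 bears one hydrogen. C7 is a methylene carbon with two hydrogens. The ring on the left of the arrow has four atoms, all of them carbon. Going round it, C5 is joined to C4 by a double bond, C4 to C7 by a single bond, C7 to C8 by a single bond, and C8 back to C5 by a single bond.

Which bond is lost? The product `[CH2:7]=[CH:4][C:5](=[C:8]=O)C(C)C` holds no ring, and the one ring link missing from it is the link between C8 and C7. C8-C7 breaks. This is the only bond that breaks, and no new bond forms: every other pair of ring neighbours stays joined.

What becomes of the three ring bonds that stay? C8-C5 rises to a double bond. C8 then carries two double bonds, one to oxygen and one to C5, and that is the ketene unit of the product. C4-C7 rises to a double bond, and C7 stands as a methylene end. C5-C4 drops to a single bond.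

Where do the groups stand in the product? The isopropyl group stays on C5, and the oxygen stays on C8. C5 keeps its three neighbours, the isopropyl carbon, C4 and C8. It now bears the isopropyl group, the vinyl group made of C4 and C7, and the ketene carbon C8.

How high is the barrier to this ring opening? Each number in a solvent rests on single points at the gas-phase geometries, in electronic energy at B3LYP-D3(BJ)/def2-SVP, and is set against the gas phase; the barrier is counted from the minimum at the reactant end of the path; up to 0.5 kcal/mol counts as about the same. In the calculation the ring opening has a barrier of 27.3 kcal/mol in the gas phase.

Acetonitrile raises the barrier by 1.1 kcal/mol in the conductor-like model and raises it by 1.7 kcal/mol in SMD. Toluene raises the barrier by 0.6 kcal/mol in the conductor-like model and raises it by 1.5 kcal/mol in SMD. Between the two solvents in the conductor-like model the barrier differs by 0.5 kcal/mol, which counts as about the same.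

Charges are IAO charges. The labelled atoms are C5, C4, C7 and C8 as drawn in the reactant: C8-C7 breaks, C8-C5 and C4-C7 each rise to a double bond, and C5-C4 drops to a single bond. The labelled atoms bear about as much charge, whatever its sign, at the transition state as at the reactant end of the path. In every 100 steps computed alike whose labelled atoms bear about as much charge, signs aside, at the transition state, acetonitrile in the conductor-like model lowers the barrier in 51, raises it in 16 and leaves it about the same in 33: this step belongs to the 16 with the higher barrier; in SMD acetonitrile raises this step's barrier.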